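`C/[CH:6]=[C:5](/C)N.C[C:7](=O)[NH2:3]`

The bonds of this step change in a ring of four reacting atoms at the saddle point, C5, C6, N3 and C7, and the reaction as drawn is `C/[CH:6]=[C:5](/C)N.C[C:7](=O)[NH2:3]>>C[C:7](=O)[C:5](C)(N)[CH:6](C)[NH2:3]`. The bonds that change in this step: a carbon-carbon bond forms, a carbon-nitrogen bond forms, a carbon-nitrogen bond breaks and a carbon-carbon double bond becomes a single bond; the members of its class, steps that start from two molecules, drawn from a public data set and recomputed here, share this pattern. The class takes in which changing bonds share an atom and leaves out all else in a structure; in size the members go up to 10 non-hydrogen atoms.

One partner is the enamine `C/[CH:6]=[C:5](/C)N`, whose amino group stands on a carbon-carbon double bond between C5 and C6. C5 carries that amino group and a methyl group; C6 carries a methyl group and one hydrogen. The other partner is acetamide, `C[C:7](=O)[NH2:3]`, whose carbonyl carbon C7 carries the oxygen, a methyl group and the amide nitrogen N3, and N3 carries two hydrogens. C7-N3 breaks, which parts the amide into an acetyl fragment on C7 and an amino fragment on N3. C7-C5 forms, joining the acetyl fragment to the carbon that holds the enamine's amino group, and N3-C6 forms at the other end of the double bond. C5-C6 drops to a single bond. The product `C[C:7](=O)[C:5](C)(N)[CH:6](C)[NH2:3]` has these two new bonds: C5 now bears the acetyl group, an amino group, a methyl group and C6, and C6 bears the amino group of N3, a methyl group and one hydrogen.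

The two barriers told here count from the separated molecules; in this class two molecules meet at the saddle point; all at B3LYP-D3(BJ)/def2-SVP in the gas phase, the geometries and harmonic frequencies too. The zero-point energy is the vibrational energy left at absolute zero; the saddle point's share less the starting point's is added to the electronic barrier. This step has an electronic barrier of 54.0 kcal/mol; with zero-point energy it stands at 55.6 kcal/mol: a correction of +1.6 kcal/mol. 210 of this class's steps give a median correction of +1.1 kcal/mol; their middle four fifths span +0.3 kcal/mol to +1.9 kcal/mol; the step told here lies inside that range. An estimate for a further step of the class: its electronic barrier and 1.1 kcal/mol on top, give or take 0.8 kcal/mol; at least four counted steps in five bear that out. Applied here the rule yields 55.1 kcal/mol, the calculation 55.6 kcal/mol; that leaves 0.5 kcal/mol, which is inside the margin.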